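Both reactants, `[O:8]=[C:7]1[CH:10]=[C:6](C(F)F)[O:3][C:9]1=[O:4]` and `CC(=O)N(C)[C:6]1=[CH:10][C:7](=[O:8])[C:9](=[O:4])[O:3]1`, are five-membered rings. In each, C9 carries O4, C7 carries O8, and C6 is joined to C10 by a double bond. The step `FC(F)[C:6]1=[CH:10][C:7](=[O:8])[C:9](=[O:4])[O:3]1>>FC(F)[C:6]([CH:10]=[C:7]=[O:8])=[O:3].[C-:9]#[O+:4]` expels C9 and O4 as carbon monoxide: O3-C9 and C9-C7 break, C9-O4 rises to a triple bond, O3-C6 rises to a double bond, C10-C6 drops to a single bond and C7-C10 rises to a double bond. The two members differ in the group on C6 alone, a difluoromethyl group in one and an acetyl(methyl)amino group in the other. C6 lies in neither breaking bond, but it is bonded to O3, the atom that loses C9.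

The forecaster reasoned that C6 would take on partial positive character as O3-C9 stretches. A group that pushes electron density into C6 should lower the cost of reaching that point, and one that pulls density away should raise it. The nitrogen lone pair of the acetyl(methyl)amino group was expected to conjugate with C6, though the acetyl on nitrogen should dampen that donation. The difluoromethyl group was expected to withdraw density from C6 and to offer no lone pair. The forecaster concluded that the acetyl(methyl)amino member would have the lower barrier, and it guessed the size of the gap as well.

Unless something else is named, an energy here is an electronic energy at ωB97M-V/def2-TZVP on geometries from B3LYP-D3(BJ)/def2-SVP in the gas phase, and a barrier is counted from the reactant at its lowest located minimum. For the direction of the effect, the blind forecast that the acetyl(methyl)amino member would have the lower barrier holds: the barrier in electronic energy above the reactant at its lowest located minimum at ωB97M-V/def2-TZVP//B3LYP-D3(BJ)/def2-SVP in the gas phase for the acetyl(methyl)amino member, 22.9 kcal/mol, is lower than that for the difluoromethyl member, 24.6 kcal/mol. The blind forecast of 3.0 kcal/mol for the gap by which the acetyl(methyl)amino member would lie below the other, both barriers taken in electronic energy above the reactant at its lowest located minimum at ωB97M-V/def2-TZVP//B3LYP-D3(BJ)/def2-SVP in the gas phase, came out 1.3 kcal/mol too large, which counts as a hit. Set side by side, the barrier in electronic energy above the reactant at its lowest located minimum at ωB97M-V/def2-TZVP//B3LYP-D3(BJ)/def2-SVP in the gas phase of the acetyl(methyl)amino member lies 1.7 kcal/mol below that of the difluoromethyl member.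

The next question concerns the transition states themselves. The bond orders are of Wiberg's kind, in the IAO basis, at B3LYP-D3(BJ)/def2-SVP. The bond to ask about now is O3-C9, joined through O3 to the carbon that bears the group; the other breaking bond is C9-C7. At the transition state of the difluoromethyl member, C9-C7 is less advanced than O3-C9. At the transition state of the acetyl(methyl)amino member, O3-C9 is further along than C9-C7. On the extent of bond change, the two members are about the same in the mean share of their change in bond order that the two breaking bonds have made, the share of its change in bond order that O3-C9 has made, the share of its change in bond order that C9-C7 has made and the synchronicity, all at the transition state. The transition state is late in both members.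

At the end of the step stand the open chain and carbon monoxide: the reaction energy in electronic energy between the separate, relaxed molecules of the two sides at ωB97M-V/def2-TZVP//B3LYP-D3(BJ)/def2-SVP in the gas phase for the acetyl(methyl)amino member, 8.3 kcal/mol, is lower than that for the difluoromethyl member, 9.9 kcal/mol. One further pair of barriers comes from the level that supplied the geometries. The barrier in electronic energy above the reactant at its lowest located minimum at B3LYP-D3(BJ)/def2-SVP in the gas phase for the difluoromethyl member, 23.9 kcal/mol, and that for the acetyl(methyl)amino member, 23.6 kcal/mol, are about the same.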